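`CC(=O)O/[CH:4]=[CH:5]\[CH2:2][O:8][C:6]#[N:1]`

Look first at what sits on the reacting atoms in the drawing. C4 carries the acetoxy group and is joined by a double bond to C5. C5 is bonded to the methylene carbon C2, and C2 is bound to O8. O8 carries the cyano group, with C6 joined to N1 by a triple bond. Here is the step as drawn: `CC(=O)O/[CH:4]=[CH:5]\[CH2:2][O:8][C:6]#[N:1]>>CC(=O)O[C@H:4]([CH:5]=[CH2:2])[N:1]=[C:6]=[O:8]`. The step drawn here, read from left to right, is a [3,3]-sigmatropic rearrangement of an allylic cyanate or thiocyanate to an isocyanate or isothiocyanate.

What has to happen? N1-C4 forms and O8-C2 breaks. C5-C4 drops to a single bond, and C2-C5 rises to a double bond. C6-O8 rises to a double bond as well, and N1-C6 drops from a triple to a double bond. Follow the atoms N1, C6, O8, C2, C5 and C4 and you have the ring of six atoms that the reacting atoms form in the transition state.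

What would you expect from these structures? The forecaster pictured a single saddle with no intermediate, so the path would run in one stage. The forecaster reasoned that the allyl unit C2-C5-C4 would take on positive charge as O8-C2 stretched. The acetoxy oxygen at C4 should spread that charge, and the departing cyanate fragment should carry the negative charge. O8-C2 would then change before N1-C4. The forecaster reasoned that the isocyanate would be strongly preferred over the cyanate, so the step should run steeply downhill. The forecaster judged that the transition state would be central, since the charge separation should also be well stabilised. The downhill drive should keep the barrier down, and the acetoxy group at C4 should lower it further.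

Now to the calculation. The setting, unless another is named: electronic energy, B3LYP-D3(BJ)/def2-SVP, the gas phase, with a barrier measured from the minimum at the reactant end of the path. Charges are IAO charges and bond orders are Wiberg bond orders in the IAO basis.

Keep your eye on N1-C4 and O8-C2: 2% of the way along the stretch of the path in which the bonds change, the electronic energy at B3LYP-D3(BJ)/def2-SVP in the gas phase lies 6.8 kcal/mol above the minimum at the reactant end of the path; N1-C4 measures 2.82 Å (bond order 0.02), O8-C2 measures 1.59 Å (0.74).

Where does the transition state lie? The transition state lies at 31% of the stretch of the path in which the bonds change. The blind forecast that the transition state would be central does not hold: early or late is judged here by the bond orders: on average the two forming and breaking bonds have come 38% of their way at the transition state (early under 40%, late over 60%), which makes it early; the place on the way, in per cent of the stretch, is a second measure.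

How high is the climb? The calculation gives a 17.6 kcal/mol barrier at ωB97M-V/def2-TZVP//B3LYP-D3(BJ)/def2-SVP in the gas phase, in electronic energy, above the minimum at the reactant end of the path. Beside it stands a 14.3 kcal/mol barrier at B3LYP-D3(BJ)/def2-SVP in the gas phase, in electronic energy, above the minimum at the reactant end of the path. The blind forecast of 17.0 kcal/mol for the barrier in electronic energy above the minimum at the reactant end of the path at B3LYP-D3(BJ)/def2-SVP in the gas phase came out 2.7 kcal/mol too high.

Do the two bonds change together or one after the other? O8-C2 reaches half of its change at 24% of the stretch of the path in which the bonds change, and N1-C4 reaches half of its change at 68% of that stretch. On the sequence, the blind forecast that O8-C2 would change before N1-C4 along the path holds: along the path N1-C4 lags behind O8-C2.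

And the shape of the path? The forecast that the path would run in one stage holds: the path runs in one stage.

Now return to N1-C4 and O8-C2: 75% of the way along the stretch of the path in which the bonds change, the electronic energy at B3LYP-D3(BJ)/def2-SVP in the gas phase lies 1.3 kcal/mol above the minimum at the reactant end of the path; N1-C4 measures 1.86 Å (bond order 0.58), O8-C2 measures 2.60 Å (0.04). The point at 75% of that stretch is not the path's end: its energy stands 28.8 kcal/mol above the minimum at the product end of the path. For the whole step you get a -27.5 kcal/mol reaction energy at B3LYP-D3(BJ)/def2-SVP in the gas phase, in electronic energy, between the minima at the two ends of the path.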